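Which bonds have to be made and broken, by their atom labels, in `CC(C)O[C:6]1=[C:5](C)[O:10][C:9](=[O:2])[C:4]1=[O:8]>>CC(C)O[C:6]([C:5](C)=[O:10])=[C:4]=[O:8].[C-:9]#[O+:2]`?

As drawn, from left to right, this step is a loss of carbon monoxide from a furan-2,3-dione to an alpha-oxoketene.

Two bonds break: O10-C9 and C9-C4. Neither side of the drawing joins a pair of atoms that the other side keeps apart, apart from these two losses, and no new connection between atoms appears on the product side.

What does the reactant look like? `C[C:5]1=[C:6](OC(C)C)[C:4](=[O:8])[C:9](=[O:2])[O:10]1` is a five-membered ring of C6, C5, O10, C9 and C4, with O10 as its one ring oxygen. C9 bears the carbonyl oxygen O2, C4 bears the carbonyl oxygen O8, and C9-C4 joins these two carbonyl carbons. C6 and C5 share the ring's carbon-carbon double bond. C6 carries an isopropoxy group through its oxygen, and C5 carries a methyl group.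

What makes up the small product? C9 and O2 alone form carbon monoxide, `[C-:9]#[O+:2]`. C9-O2 rises to a triple bond, with a formal negative charge on C9 and a formal positive charge on O2.

What is the open-chain product? It is `C[C:5](=[O:10])[C:6](=[C:4]=[O:8])OC(C)C`. O10-C5 rises to a double bond, C6-C5 drops to a single bond, and C4-C6 rises to a double bond. C4 has two neighbours, C6 and O8, with a double bond to each.

The geometries come from B3LYP-D3(BJ)/def2-SVP and stay the same at both levels; reaction energies are differences between the separate, relaxed molecules of the two sides; the energies are electronic, in the gas phase. At B3LYP/def2-SVP this step's reaction energy is 26.7 kcal/mol; at B3LYP-D3(BJ)/def2-SVP it is 29.6 kcal/mol: the reaction energy shifts by +2.9 kcal/mol. In this class, with 350 steps counted, the same change of level shifts the reaction energy by +3.0 kcal/mol in the median, by +2.6 kcal/mol to +3.2 kcal/mol in eight of ten; this step is among those counted and lies inside that span. For a further step in this class, the estimate of the reaction energy at B3LYP-D3(BJ)/def2-SVP is the value at B3LYP/def2-SVP plus 3.0 kcal/mol, allowing 0.4 kcal/mol, that span's farthest reach from its median; the margin is on the shift between the two levels alone, not on how accurate either level is. This step by the rule: 26.7 kcal/mol plus 3.0 kcal/mol comes to 29.7 kcal/mol, against 29.6 kcal/mol at B3LYP-D3(BJ)/def2-SVP, 0.1 kcal/mol away, inside the margin. B3LYP-D3(BJ)/def2-SVP puts this step's reaction energy too high: on the same geometries ωB97M-V/def2-TZVP gives +21.9 kcal/mol.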